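The azide `C[N:7]=[N+:4]=[N-:9]` carries a methyl group on N7, one end of its chain of three nitrogens, and the other end, N9, bears no substituent. The alkene `CN(C)[CH:1]=[CH2:3]` carries a dimethylamino group on C1, and its other carbon, C3, is a methylene end. The product side holds the single molecule `CN(C)[C@H:1]1[N:9]=[N:4][N:7](C)[CH2:3]1`. As drawn, from left to right, this step is a 1,3-dipolar cycloaddition of an azide to an alkene. In the azide, the middle nitrogen N4 is drawn with a formal positive charge and N9 with a formal negative charge; the product is drawn with neither charge. Two bonds are new on the product side. N7-C3 joins the methyl-bearing nitrogen to the methylene end, and N9-C1 joins the unsubstituted nitrogen to the carbon with the dimethylamino group. These two bonds close a ring of five atoms. No bond is broken outright: N7-N4 drops to a single bond, and C1-C3 drops to a single bond. C1 is drawn as a stereocentre in the product, with one configuration specified. The two reaction energies told here are taken between the separate, relaxed molecules of the two sides, as the product side's energy less the reactant side's; in this class two molecules become one; a single level serves throughout, B3LYP-D3(BJ)/def2-SVP in the gas phase, for geometries and harmonic frequencies too; each species counts as an ideal gas at 1 atm, 298.15 K. For this step the calculation gives a reaction energy of -24.3 kcal/mol in electronic energy and of -6.6 kcal/mol in free energy: its correction is +17.7 kcal/mol. Two molecules end as one, so free motion has turned into vibration: the entropy term alone comes to +14.7 kcal/mol; beside the entropy term stands +3.0 kcal/mol of zero-point energy and thermal enthalpy. Over 22,021 computed steps of every class in which two molecules become one (up to 28 non-hydrogen atoms), the correction has a median of +18.1 kcal/mol, and four in five lie between +16.1 kcal/mol and +19.7 kcal/mol; where no class is known, add 18.1 kcal/mol to the electronic reaction energy and keep a margin of 2.0 kcal/mol. The margin is too narrow for some kinds of joining, though, whose correction is only about 15 kcal/mol. Set apart as this class, 636 counted steps show a median correction of +17.5 kcal/mol, with +16.6 kcal/mol to +18.5 kcal/mol for four in five; the step told here stands inside that range. The finer rule puts the reaction energy in free energy of a further step of the class at its electronic reaction energy plus 17.5 kcal/mol, margin 1.0 kcal/mol, that range's farthest reach from its median; a margin here is on the correction alone, not on the reaction energy's own accuracy. For this step the count of molecules alone leads to -6.2 kcal/mol, the calculation to -6.6 kcal/mol: a gap of 0.4 kcal/mol, inside the count's margin of 2.0 kcal/mol. The class's rule on this step: -24.3 kcal/mol plus 17.5 kcal/mol gives -6.8 kcal/mol, 0.2 kcal/mol from the computed -6.6 kcal/mol, inside the class's margin of 1.0 kcal/mol; of the two the class's rule lands nearer.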